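`CO[C:3]1=[CH:5][CH:9]=[CH:6]C1.C[CH:4]=[O:7]>>CO[C@@:3]12C[C@@H:6]([CH:9]=[CH:5]1)[C@H:4](C)[O:7]2`

`CO[C:3]1=[CH:5][CH:9]=[CH:6]C1.FC(F)(F)[CH:4]=[O:7]>>CO[C@:3]12C[C@H:6]([CH:9]=[CH:5]1)[C@@H:4](C(F)(F)F)[O:7]2`

One class holds both reactions shown: taken from left to right as drawn, either one is a hetero-Diels-Alder reaction of a diene with a heterodienophile.

The methyl member and the trifluoromethyl member start from the same diene: a five-membered carbon ring with double bonds C5-C3 and C6-C9, a methoxy group on C3, and a methylene carbon closing the ring between C3 and C6. Its partner on the left-hand side is an aldehyde, with C4 double-bonded to O7. On the right-hand side of each member stands one bridged molecule of two rings: C3 and C6 are the bridgeheads, joined by the methylene carbon, by the C5 and C9 pair, and by the O7 and C4 pair. The right-hand side has two bonds that the left-hand side lacks, C6-C4 and C3-O7. The double bonds C5-C3, C6-C9 and C4-O7 are gone: each drops to a single bond. C9-C5 rises to a double bond. The one group that is changed is the group on C4: a methyl group in the methyl member, a trifluoromethyl group in the trifluoromethyl member. On both sides of each reaction it sits directly on C4, an atom whose bonds change. On the right-hand side, that places it next to O7 and to C6, the new partner of C4.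

Two reaction energies within 1.0 kcal/mol of each other are too close to call; otherwise the more negative one is named as the lower; what is compared throughout is the electronic reaction energy in the gas phase; a reaction energy is, for both members, the difference between the separate, relaxed molecules of the two sides, left-hand side subtracted from right-hand side; structures are not part of the comparison: reactants and products are those optimised at B3LYP-D3(BJ)/def2-SVP for both levels.

The reaction energies at B3LYP-D3(BJ)/def2-SVP are -9.8 kcal/mol (the methyl member) and -20.8 kcal/mol (the trifluoromethyl member); the trifluoromethyl member's reaction energy is the lower of the two, by 11.0 kcal/mol.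

The methyl member's reaction energy at ωB97M-V/def2-TZVP amounts to -13.2 kcal/mol, the trifluoromethyl member's to -23.4 kcal/mol: the trifluoromethyl member is lower in reaction energy by 10.2 kcal/mol.

The difference, the trifluoromethyl member's reaction energy less the methyl member's, is itself a reaction energy: that of a formal exchange, the trifluoromethyl member's reaction run forwards and the methyl member's run backwards.

As the level changes, the methyl member's reaction energy shifts by -3.4 kcal/mol, the trifluoromethyl member's by -2.6 kcal/mol; with its sign, the difference is -11.0 kcal/mol before and -10.2 kcal/mol after the change, 0.8 kcal/mol apart.

The count for this class covers 1,499 pairs built from 1,358 reactions: signs aside, the median is 1.3 kcal/mol for a reaction energy's shift and 0.5 kcal/mol for a difference's change, and 1.3 kcal/mol bounds the change in eight pairs out of ten; a lower member can be named at B3LYP-D3(BJ)/def2-SVP in 1,075 pairs: at ωB97M-V/def2-TZVP the same member is lower in 960, the other in 2, and the call is too close in 113; this pair is one of the pairs counted for the class.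

For a pair of the class that was not counted, carry the difference at B3LYP-D3(BJ)/def2-SVP over unchanged; eight times out of ten the difference at ωB97M-V/def2-TZVP lies within 1.3 kcal/mol of that; of the 1,075 ranked pairs the ranking survives in 960; for a single reaction energy the median shift is 1.3 kcal/mol: at least twice a difference's 0.5 kcal/mol; what is measured is the change of level, not the error of either level.

The rule, applied to this pair, misses by 0.8 kcal/mol, within the 1.3 kcal/mol allowed; the trifluoromethyl member stays the lower member, at B3LYP-D3(BJ)/def2-SVP and at ωB97M-V/def2-TZVP.

How often such an estimate holds was counted on some computed cases of the class; for further cases it may hold less often.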